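The step as drawn is `F/[CH:5]=[CH:9]/[CH:2]=[CH2:6].Fc1cc(F)cc(C[CH:1]=[O:4])c1>>Fc1cc(F)cc(C[C@H:1]2[CH2:6][CH:2]=[CH:9][C@H:5](F)[O:4]2)c1`. On the left, a fluorine atom sits on C5, at one end of the chain C5, C9, C2, C6, and the other end, C6, is a methylene end. In the other molecule C1 is the aldehyde carbon, doubly bonded to O4, and it carries a methylene group that links it to a benzene ring with two fluorine atoms. The step drawn here, read from left to right, is a hetero-Diels-Alder reaction of a diene with a heterodienophile.

What has to change? C6-C1 forms and C5-O4 forms, and the product holds a new ring of six atoms: O4, C1, C6, C2, C9, C5. C1-O4 drops to a single bond, as do C6-C2 and C9-C5, while C2-C9 rises to a double bond.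

What must be known before a barrier for this step means anything? First, which structures it stands on. The saddle point and the minima on both sides were optimised at B3LYP-D3(BJ)/def2-SVP, and every other level here is a single point on those structures. At the saddle point the reacting atoms form a ring of six atoms, and the shape is exo. Two questions stay open. How high is the barrier at each level? And how far does each single point stand from the geometry's own level?

For what follows, energies are given in electronic energy at B3LYP-D3(BJ)/def2-SVP in the gas phase and a barrier is counted from the separated molecules, unless something else is named. The optimised saddle point carries a 14.8 kcal/mol barrier above the separated molecules, in electronic energy at B3LYP-D3(BJ)/def2-SVP in the gas phase. Is that figure the same at every level? One single point shows a 13.7 kcal/mol barrier above the separated molecules, in electronic energy at B3LYP-D3(BJ)/6-31G(d)//B3LYP-D3(BJ)/def2-SVP in the gas phase. A further single point shows a 20.5 kcal/mol barrier above the separated molecules, in electronic energy at M06-2X/def2-TZVP//B3LYP-D3(BJ)/def2-SVP in the gas phase.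

Now the reaction energies. The optimised minima give a reaction energy that comes to -36.7 kcal/mol between the separate, relaxed molecules of the two sides, in electronic energy at B3LYP-D3(BJ)/def2-SVP in the gas phase. The first single point gives a reaction energy that comes to -36.9 kcal/mol between the separate, relaxed molecules of the two sides, in electronic energy at B3LYP-D3(BJ)/6-31G(d)//B3LYP-D3(BJ)/def2-SVP in the gas phase. The further single point gives a reaction energy that comes to -38.1 kcal/mol between the separate, relaxed molecules of the two sides, in electronic energy at M06-2X/def2-TZVP//B3LYP-D3(BJ)/def2-SVP in the gas phase.

What separates each barrier from the one at the geometry's own level? Taking the single points in the same order, in electronic energy in the gas phase, the change from B3LYP-D3(BJ)/def2-SVP to B3LYP-D3(BJ)/6-31G(d)//B3LYP-D3(BJ)/def2-SVP lowers the barrier, counted from the separated molecules, by 1.1 kcal/mol. For the further single point, in electronic energy in the gas phase, the change from B3LYP-D3(BJ)/def2-SVP to M06-2X/def2-TZVP//B3LYP-D3(BJ)/def2-SVP raises the barrier, counted from the separated molecules, by 5.7 kcal/mol.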